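Let us begin with what the forecaster could see, and what not. It could see the structures, the bonds that change and the level of the calculation, and it could see no number from that calculation. You get the same view now: `Fc1c(C(=O)N(C(C)C)c2ccc(Oc3ccccc3)cc2[C@@:7]([NH+:5]2CCCC2)(OCC(F)(F)F)[O-:6])ccc(c1)Br.[O:2]=[c:9]1cccc[nH:4]1>>c1(ccccc1)Oc1cc([C@:7]([OH:6])(OCC(F)(F)F)[N:5]2CCCC2)c(cc1)N(C(C)C)C(c1ccc(Br)cc1F)=O.[OH:2][c:9]1[n:4]cccc1`.

The step is a proton relay through 2-pyridone that turns a zwitterionic tetrahedral adduct into the neutral one.

What can you read off the drawing? In the substrate, C7 is bonded to O6, which has a formal negative charge, and to N5, which has a formal positive charge and is bonded to H5. In the pyridone, H4 is bonded to N4, and O2 is double-bonded to C9. Which bonds must change? O6-H4 forms and H5-O2 forms, while N5-H5 breaks and N4-H4 breaks. The two products carry no formal charges.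

How high should the barrier be, then? The forecaster reasoned that the separated charges in the substrate were very costly. It expected the barrier to pay mostly for moving two light atoms and tightening the ring around them.

And the lengths at the transition state? The forecaster reasoned that O6 was a very strong base. It expected H4 to be mostly on O6 in the transition structure, with O6-H4 slightly stretched. The forecaster argued that negative charge would then build on O2. It expected H5 to be in flight at the saddle point, with N5-H5 stretched.

Now turn to the calculation. The zero is the reactant-side minimum, with gas-phase electronic energy, unless noted; at the start of the path the molecules lie together as a single complex. Both geometries and energies are those of OrbMol v2, which is a neural network potential.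

Set the two sides next to each other and you have a reaction energy that comes to 0.2 kcal/mol between the path's two minima, the products lying together as one complex. How high is the saddle point? The calculation arrives at a barrier of 5.6 kcal/mol. The blind guess of 3.0 kcal/mol for the barrier came out 2.6 kcal/mol too low. The barrier belongs to a single initial conformer.

Where is H4 at the saddle point? On the pyridone side you have an N4-H4 distance of 1.05 Å at the start of the path, set beside N4-H4 of length 1.37 Å in the transition structure. On the side of O6 the pair is O6-H4 measuring 1.00 Å at the path's end and O6-H4 measuring 1.15 Å in the transition structure. The forecast of 1.12 Å for O6-H4 turned out 0.03 Å too short.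

Where is H5? On the side of O2 the pair is H5-O2 measuring 1.00 Å at the product end of the path and H5-O2 measuring 1.49 Å in the transition structure.

What do the bond orders add? The bond orders are of Wiberg's kind, computed with GFN2-xTB. Around H4 you find a bond order of 0.52 for O6-H4 at the transition state and a bond order of 0.35 for N4-H4. Around H5 you find a bond order of 0.19 for H5-O2 and a bond order of 0.70 for N5-H5. The two carbon-oxygen bonds in play carry a bond order of 1.11 for C7-O6 and a bond order of 1.37 for O2-C9.

That leaves the length of N5-H5. Here you have an N5-H5 distance of 1.04 Å at the path's reactant end and N5-H5 measuring 1.09 Å in the transition state. The forecast of 1.22 Å for N5-H5 ended up 0.13 Å too long. The potential imitates ωB97M-V with def2-TZVPD. To agree with DFT on similar steps, the energy of the saddle point was lowered by three tenths of a kcal/mol.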